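`CC(C)(C)[C@@H:2]1[CH:6]=[CH:9][CH2:7][N:4]=[N:5]1`

C2 carries a tert-butyl group and a hydrogen and is bonded to N5 and C6, while C7 is a methylene end bonded to N4 and C9. N4 and N5 share a double bond, as do C6 and C9. The reactant `CC(C)(C)[C@@H:2]1[CH:6]=[CH:9][CH2:7][N:4]=[N:5]1` is a six-membered ring. In this step C2-N5 and C7-N4 break, C2-C6 and C9-C7 rise to double bonds, and C6-C9 drops to a single bond. N4-N5 becomes the triple bond of dinitrogen. The products are the diene `C=C/C=C\C(C)(C)C` and `N#N`.

From these structures the forecaster pictured a concerted fragmentation. The forecaster reasoned that both breaking bonds stood next to the ring's carbon-carbon double bond. Radical-like character at C2 and C7 should spread into the forming diene, and that should keep the barrier down. The tert-butyl group would end up cis to the vinyl group, and this should push the barrier up slightly. The forecaster reasoned that two carbon-nitrogen single bonds and a nitrogen-nitrogen pi bond were traded for a nitrogen triple bond and a conjugated diene, and it expected a strongly exothermic step. The cis arrangement should reduce that release of energy slightly.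

For the numbers that follow, energies are given in electronic energy at ωB97M-V/def2-TZVP//B3LYP-D3(BJ)/def2-SVP in the gas phase, unless something else is named, and a barrier is counted from the reactant at its lowest located minimum. The calculation finds a barrier of 20.7 kcal/mol in electronic energy above the reactant at its lowest located minimum at ωB97M-V/def2-TZVP//B3LYP-D3(BJ)/def2-SVP in the gas phase. As to the barrier, the blind forecast of 26.0 kcal/mol for the barrier in electronic energy above the reactant at its lowest located minimum at ωB97M-V/def2-TZVP//B3LYP-D3(BJ)/def2-SVP in the gas phase came out 5.3 kcal/mol too high. For the overall balance of the step, the computed value is a reaction energy of -33.8 kcal/mol in electronic energy between the separate, relaxed molecules of the two sides at ωB97M-V/def2-TZVP//B3LYP-D3(BJ)/def2-SVP in the gas phase. The blind forecast of -43.0 kcal/mol for the reaction energy in electronic energy between the separate, relaxed molecules of the two sides at ωB97M-V/def2-TZVP//B3LYP-D3(BJ)/def2-SVP in the gas phase came out 9.2 kcal/mol too low.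

The saddle point can now be taken through the kinds of energy. The first correction is zero-point energy, which gives a barrier of 18.7 kcal/mol in electronic energy with zero-point energy above the reactant at its lowest located minimum at ωB97M-V/def2-TZVP//B3LYP-D3(BJ)/def2-SVP in the gas phase. Enthalpy gives a barrier of 18.9 kcal/mol in enthalpy above the reactant at its lowest located minimum at ωB97M-V/def2-TZVP//B3LYP-D3(BJ)/def2-SVP in the gas phase. The next kind is free energy, with a barrier of 18.6 kcal/mol in free energy (harmonic, 1 atm) above the reactant at its lowest located minimum at ωB97M-V/def2-TZVP//B3LYP-D3(BJ)/def2-SVP in the gas phase. With the low modes treated after Grimme, the entry is a barrier of 18.6 kcal/mol in free energy (low modes after Grimme, 1 atm) above the reactant at its lowest located minimum at ωB97M-V/def2-TZVP//B3LYP-D3(BJ)/def2-SVP in the gas phase. The standard state of a free energy for dissolved species is a fixed unit concentration of each species, in moles per litre, in place of a fixed pressure. On that standard state the calculation has a barrier of 18.6 kcal/mol in free energy (low modes after Grimme, 1 M) above the reactant at its lowest located minimum at ωB97M-V/def2-TZVP//B3LYP-D3(BJ)/def2-SVP in the gas phase.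

The remaining question is where the count starts. The minimum at the reactant end of the path is a starting point of its own, and from it comes a barrier of 20.7 kcal/mol in electronic energy above the minimum at the reactant end of the path at ωB97M-V/def2-TZVP//B3LYP-D3(BJ)/def2-SVP in the gas phase.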